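What do the drawn structures say before any number is asked for? The reactant `[OH:1][C@H:6]1CN2[CH2:3][C@@H:4]12` holds a four-membered ring fused to a three-membered ring that contains nitrogen. C6 carries the hydroxyl group, O1 with H1 on it. C6 is bonded to C4, the carbon atom shared by both rings. C4 is bonded to C3, the methylene carbon of the small ring, and C3 carries H3. The nitrogen atom sits next to both C3 and C4. With labels the step is `C1N2[CH2:3][C@H:4]2[C@H:6]1[OH:1]>>[H][H].C(N1[CH:3]=[CH:4]1)[CH:6]=[O:1]`. The products are `[H][H]` and `O=CCN1C=C1`.

Which bonds must change? H1-H3 forms. C3-H3 breaks, O1-H1 breaks, and C6-C4 breaks, which opens the four-membered ring. C3-C4 rises to a double bond inside the small ring, and O1-C6 rises to a double bond, leaving an aldehyde. The reacting atoms H1, O1, C6, C4, C3 and H3 make a ring of six.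

What would one expect from this alone? The forecaster reasoned that pairing two hydrogen atoms out of two strong bonds should be costly. It reasoned that the unsaturated three-membered ring of the product should add to the cost. The forecaster thought that opening the four-membered ring and making a carbonyl group would pay some of it back, and that the nitrogen neighbour would help H3 to leave as a hydride. The forecaster expected a late transition state. It expected O1-H1 to be stretched while H1-H3 would only be starting to form. The forecaster pictured C6-C4 giving way only once the dihydrogen unit should be assembled, so that the profile would have two stages through a single transition state.

Two conventions have to be known before any of this can be tested. On the energies: unless something else is named, an energy here is an electronic energy at B3LYP-D3(BJ)/def2-SVP in the gas phase, and a barrier is counted from the minimum at the reactant end of the path. On the bonds: by bond order is meant the Wiberg bond order in the IAO basis.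

Where do the four bonds stand near the reactant end of the path? There the two hydrogen atoms and the ring bond are the things to look at: 3% into the stretch of the path in which the bonds change, the electronic energy at B3LYP-D3(BJ)/def2-SVP in the gas phase stands at 31.0 kcal/mol above the minimum at the reactant end of the path; H1-H3 is 1.66 Å long (bond order 0.02), C3-H3 is 1.11 Å long (0.93), C6-C4 is 1.97 Å long (0.84), O1-H1 is 0.96 Å long (0.84).

How high is the top? The calculation gives a barrier of 93.5 kcal/mol in electronic energy above the minimum at the reactant end of the path at B3LYP-D3(BJ)/def2-SVP in the gas phase. On the same geometries a second method gives a barrier of 103.1 kcal/mol in electronic energy above the minimum at the reactant end of the path at ωB97M-V/def2-TZVP//B3LYP-D3(BJ)/def2-SVP in the gas phase. On the height, the blind forecast of 60.0 kcal/mol for the barrier in electronic energy above the minimum at the reactant end of the path at B3LYP-D3(BJ)/def2-SVP in the gas phase came out 33.5 kcal/mol too low.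

Where on the path does that top lie? According to the calculation, the transition state comes at 57% of the stretch of the path in which the bonds change. On the position, the blind forecast that the transition state would be late holds: judged by how far the bond changes have come, the transition state is late.

Do the two bonds to hydrogen that are given up go one by one? The calculation finds that along the path O1-H1 and C3-H3 change together. On the sequence: the blind forecast that O1-H1 would change before H1-H3 along the path stays open: the calculation does not settle it. On the shape of the profile, the forecast that the path would run in two stages does not hold: along the path the bonds change in one stage.

What remains of the old bonds near the product end, and what does the pair of hydrogen atoms look like there? The calculation shows that 98% into the stretch of the path in which the bonds change, the electronic energy at B3LYP-D3(BJ)/def2-SVP in the gas phase stands at 80.7 kcal/mol above the minimum at the reactant end of the path; H1-H3 is 0.76 Å long (bond order 0.92), C3-H3 is 2.17 Å long (0.03), C6-C4 is 2.37 Å long (0.07), O1-H1 is 1.88 Å long (0.05).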